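A: Here is the step as drawn: `CC[N+:2]([B-:8](C)(C)[CH2:1][CH:3]=[CH2:9])=[CH2:6]>>CC[N:2]([B:8](C)C)[CH2:6][CH2:9][CH:3]=[CH2:1]`. On the left, B8 carries two methyl groups and an allyl chain that runs from C1 through C3 to C9. N2 carries an ethyl group, is bonded to B8, and is doubly bonded to the methylene carbon C6. Formal charges stand on the two neighbours: plus on N2, minus on B8.

B: And on the right?

A: C6 now bears the chain through C9, C3 and C1, with a double bond between C3 and C1 at its end. B8 keeps its two methyl groups, N2 keeps its ethyl group, and neither formal charge remains.

B: Name it.

A: As drawn, from left to right, this step is a transfer of the allyl group from boron to the imine carbon within the adduct of an allylborane with an imine, over a ring of six, giving an aminoborane.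

B: Which bonds must change?

A: C9-C6 forms and C1-B8 breaks. C3-C1 rises to a double bond, C9-C3 drops to a single bond, and N2-C6 drops to a single bond.

B: What would a forecaster expect from the structures alone?

A: The forecaster reasoned that the electrophilic iminium carbon C6 would keep the barrier down. It thought that C1-B8 would be long and weak at the start and that it would be strongly stretched at the transition state, since boron would be shedding its negative charge.

B: And the forming bond?

A: It reasoned that C9-C6 should still be long at the transition state, since the electrophilic carbon should need no close approach before the system commits.

B: And the comparison of the two bonds?

A: That needs a convention: the bond orders are of Wiberg's kind, in the IAO basis and the charges are IAO charges, at B3LYP-D3(BJ)/def2-SVP. The forecaster concluded that C1-B8 would have moved further from its starting bond order than C9-C6 would have from its own.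

B: Now the calculation. What does the saddle point look like?

A: The six atoms C1, B8, N2, C6, C9 and C3 form a ring there, in a boat. The optimised structure has C9-C6 at 2.27 Å and C1-B8 at 2.01 Å at the transition state.

B: Against which end points?

A: The path begins with C1-B8 at 1.67 Å at the reactant end of the path and closes with C9-C6 at 1.54 Å at the product end of the path.

B: So what of the two distances at the saddle point?

A: The blind forecast of 2.25 Å for C9-C6 at the transition state was 0.02 Å too short, which counts as a hit. On the carbon-boron bond, the forecast of 1.95 Å for C1-B8 was 0.06 Å too short, which counts as a hit.

B: How far has each bond come?

A: C9-C6 stands at 34% of its change in bond order, and C1-B8 stands at 41% of its change in bond order. The blind forecast that C1-B8 would be further along than C9-C6 at the transition state has the numbers leaning in its favour: they put C1-B8 ahead, though not by enough on every measure for a firm call.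

B: And the bonds of the chain and the imine unit?

A: The saddle point has C3-C1 with a bond order of 1.36 at the transition state, C9-C3 with a bond order of 1.53 and N2-C6 with a bond order of 1.47.

B: Where does it lie between reactant and product?

A: On average the two forming and breaking bonds stand at 38% of their change in bond order, and the saddle point is early. The path has a single stage.

B: How high is the climb?

A: One more convention comes in here: energies are given in electronic energy at ωB97X-D/def2-TZVP//B3LYP-D3(BJ)/def2-SVP in the gas phase, unless something else is named, and a barrier is counted from the minimum at the reactant end of the path. The calculation gives a barrier in electronic energy above the minimum at the reactant end of the path at ωB97X-D/def2-TZVP//B3LYP-D3(BJ)/def2-SVP in the gas phase that comes to 12.9 kcal/mol.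

B: And the forecast for it?

A: The blind forecast of 15.0 kcal/mol for the barrier in electronic energy above the minimum at the reactant end of the path at ωB97X-D/def2-TZVP//B3LYP-D3(BJ)/def2-SVP in the gas phase was 2.1 kcal/mol too high.

B: Where does the step end?

A: The path ends with a -29.6 kcal/mol reaction energy in electronic energy between the minima at the two ends of the path at ωB97X-D/def2-TZVP//B3LYP-D3(BJ)/def2-SVP in the gas phase.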